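Reading `[H]\N=[CH:5]/[CH:4]=[CH:9]\N=N\[H]>>[H]/N=N/[CH2:9][CH:4]=[C:5]=N` from the reacting atoms: C5 is an imine carbon, carrying H5 and a double bond to a nitrogen that bears one hydrogen, while C9 carries one hydrogen and a diazenyl group, two nitrogens joined by a double bond with a hydrogen on the terminal one. The class of this step gathers steps that start from one molecule, drawn from a public data set and recomputed alike, in each of which, as here, a carbon-hydrogen bond forms, a carbon-hydrogen bond breaks, a carbon-carbon single bond becomes a double bond and a carbon-carbon double bond becomes a single bond. For the class it counts which bonds change and which of them share an atom, nothing else in the molecule; no member has more than 8 non-hydrogen atoms.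

The reactant is an unbranched open chain: imine nitrogen, C5, C4, C9, then the two nitrogens of the diazenyl group. C4 stands in the middle of the reacting atoms, bearing one hydrogen, with a single bond to C5 and a double bond to C9. In this step C5-H5 breaks and C9-H5 forms. C5-C4 rises to a double bond and C9-C4 drops to a single bond. At the saddle point H5, C5, C4 and C9 form a ring of four atoms. The product is a ketenimine: C5 now bears no hydrogen and stands between double bonds to C4 and to its nitrogen, C4 bears one hydrogen, and C9 is a saturated carbon bearing two hydrogens, the former H5 among them, and the diazenyl group.

The geometries come from B3LYP-D3(BJ)/def2-SVP; the barriers, electronic energies in the gas phase, count from the minimum at the reactant end of the path. The barrier of this step: 84.0 kcal/mol at M06-2X/def2-TZVP; 83.8 kcal/mol at ωB97M-V/def2-TZVP; the move, -0.2 kcal/mol. For that change the class's median is -1.3 kcal/mol over 194 steps computed alike; eight of ten lie between -1.9 kcal/mol and -0.7 kcal/mol; this step lies over the upper end of that span. An estimate for a next step of the class computed alike: its barrier at M06-2X/def2-TZVP and the class's median on top, 0.6 kcal/mol either way, for the barrier at ωB97M-V/def2-TZVP; eight of ten or more of the counted steps bear that out. Left as it stands, this step's 84.0 kcal/mol at M06-2X/def2-TZVP lies 0.2 kcal/mol from its barrier at ωB97M-V/def2-TZVP; with the median added the sum reads 82.7 kcal/mol and misses by 1.1 kcal/mol: outside the allowance; here the barrier at M06-2X/def2-TZVP taken as it is lies nearer than the sum. The 194 steps counted include this step.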